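What the forecaster could see in this case were the structures, the bonds that change, the level, the medium and the questions asked; what it could not see was any number of the calculation. The step as drawn is `O=C1CC[N+:3](=[CH2:1])[N-:8]1.O=C[CH:9]=[CH2:5]>>O=C[C@H:9]1[CH2:1][N:3]2CCC(=O)[N:8]2[CH2:5]1`. As drawn, from left to right, this step is a 1,3-dipolar cycloaddition of an azomethine imine to an alkene. Partner A is `[CH2:1]=[N+:3]1CCC(=O)[N-:8]1`, which bears C1, N3 and N8, and partner B is `[CH2:5]=[CH:9]C=O`, which bears C5 and C9.

The drawing of partner A shows a five-membered ring in which N3 carries the formal positive charge and N8 the formal negative charge. N3 and N8 are bonded to each other, N8 is also bonded to the ring carbonyl carbon, and C1 is a methylene end attached to N3 by a double bond. In partner B, C5 is the terminal carbon of the alkene and C9 bears the formyl group. Two bonds form, C1-C9 and N8-C5. C1-N3 and C9-C5 drop to single bonds in the product as drawn. That product has two five-membered rings sharing one nitrogen-nitrogen bond.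

The forecaster reasoned that N8 would act as the nucleophilic end of the dipole and that C1 would act as its electrophilic end. It assumed that C5 would be the electrophilic end of the alkene. The forecaster reasoned that the main orbital interaction would run from the nitrogen end of the dipole into the empty orbital of the alkene, and that this orbital would be concentrated on C5. It expected N8-C5 to be a normal partial bond at the transition state. It expected C1-C9 to lag and to remain a long contact, and it thought that the formyl group on C9 should tolerate this. The forecaster concluded that the transition state would be early, with one bond partly made and the other just started. It expected an alkene bearing a formyl group to react readily with this dipole. It reasoned that the charge separation of the dipole should ease the climb from the complex of the two partners.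

The calculation locates a transition state of endo shape, with the formyl group s-cis to the reacting C9-C5 double bond and with a single imaginary frequency of 399i cm-1. The optimised structure has N8-C5 measuring 1.91 Å at the transition state. The forecast of 2.15 Å for N8-C5 is 0.24 Å longer than the calculated value. For the other forming bond, the computed structure has C1-C9 measuring 2.45 Å. The forecast of 2.55 Å for C1-C9 is 0.10 Å longer than the calculated value and counts as a hit. The same two bonds end up as N8-C5 measuring 1.44 Å at the product end of the path and C1-C9 measuring 1.54 Å.

The next question is how far each bond has come, and here by bond order is meant the Wiberg bond order in the IAO basis, by charge the IAO charge, at B3LYP-D3(BJ)/def2-SVP. The forming bonds stand at N8-C5 with a bond order of 0.50 at the transition state and C1-C9 with a bond order of 0.24. The two bonds drawn double in the partners appear as C1-N3 with a bond order of 1.47 and C9-C5 with a bond order of 1.37. N8-C5 has covered 47% of the way to its product bond order, and C1-C9 has covered 23% of the way to its product bond order. The two forming bonds have made 35% of their change in bond order on average. The blind forecast that the transition state would be early holds: this is an early transition state. The path has a single stage, and at the transition state, C1-C9 is less advanced than N8-C5. The optimised structure is assigned a synchronicity of 0.65 at the transition state. N8-C5 makes up 71% of the stretching of the two forming bonds in the imaginary mode, and C1-C9 makes up 29% of the stretching of the two forming bonds in the imaginary mode.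

Electron flow between the partners can be read from two kinds of number. Partner A has given up 0.19 e of charge at the transition state, and partner B has taken up 0.19 e of charge at the transition state. For the frontier orbitals, the gap from the HOMO of partner A to the LUMO of partner B at B3LYP-D3(BJ)/def2-SVP, 4.2 eV, is smaller than the gap from the HOMO of partner B to the LUMO of partner A at B3LYP-D3(BJ)/def2-SVP, 5.5 eV.

The energies come last, and here the level is ωB97X-D/def2-TZVP//B3LYP-D3(BJ)/def2-SVP in the gas phase, energies are told in electronic energy and a barrier is measured from the complex of the two partners, save where something else is named. The electronic distortion energy of partner B at B3LYP-D3(BJ)/def2-SVP in the gas phase, 12.0 kcal/mol, is larger than that of partner A, 7.7 kcal/mol. Opposite this distortion stands an electronic interaction energy of -21.9 kcal/mol between the two distorted partners at the transition state at B3LYP-D3(BJ)/def2-SVP in the gas phase. Over the whole step, the calculation arrives at a reaction energy of -34.8 kcal/mol between the minima at the two ends of the path, in electronic energy at ωB97X-D/def2-TZVP//B3LYP-D3(BJ)/def2-SVP in the gas phase. The climb to the transition state is a barrier that comes to 10.1 kcal/mol above the complex of the two partners, in electronic energy at ωB97X-D/def2-TZVP//B3LYP-D3(BJ)/def2-SVP in the gas phase. The blind forecast of 11.0 kcal/mol for the barrier in electronic energy above the complex of the two partners at ωB97X-D/def2-TZVP//B3LYP-D3(BJ)/def2-SVP in the gas phase lies 0.9 kcal/mol over the calculated value and counts as a hit.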